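Before any energy, what do the structures themselves say? Take the reactant as drawn, `C[C@@H:8](c1ccc(C#N)cc1)/[CH:6]=[CH:9]\[CH:1]=[CH2:3]`. C8 carries H8, a methyl group and a benzene ring whose cyano group stands opposite the point of attachment. C8 is also bonded to C6, which opens a chain of two double bonds, C6-C9 and C1-C3, joined through C9-C1 and ending in the methylene carbon C3. The C6-C9 double bond is drawn cis, with C8 and C1 on one side of it.

What has to change? The whole step, as drawn, is `C[C@@H:8](c1ccc(C#N)cc1)/[CH:6]=[CH:9]\[CH:1]=[CH2:3]>>C/[C:8](c1ccc(C#N)cc1)=[CH:6]/[CH:9]=[CH:1]\[CH3:3]`. H8-C8 breaks and H8-C3 forms in the same step. C8-C6 rises to a double bond, and so does C9-C1. C6-C9 drops to a single bond, and so does C1-C3.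

If the bonds are the same, where is the fork? The two paths go by the names ZZ-alkenes and EZ-alkenes. Their drawn reactants, `[CH2:3]=[CH:1]/[CH:9]=[CH:6]\[C@@H:8](C)c1ccc(C#N)cc1` and `[CH2:3]=[CH:1]/[CH:9]=[CH:6]\[C@H:8](C)c1ccc(C#N)cc1`, are mirror images, but either enantiomer can take either path. Their products are `[CH3:3]/[CH:1]=[CH:9]\[CH:6]=[C:8](\C)c1ccc(C#N)cc1` for ZZ-alkenes and `[CH3:3]/[CH:1]=[CH:9]\[CH:6]=[C:8](/C)c1ccc(C#N)cc1` for EZ-alkenes. In the ZZ-alkenes product the ring stands cis to C9 across the new C8-C6 double bond. In the EZ-alkenes product the methyl group stands there.

What could be foreseen from these drawings alone? The forecaster reasoned that one group on C8 would have to point inward at the transition state. It reasoned that the group ending cis to C9 would be the inward one. It mistakenly thought that the ring on the ZZ-alkenes path would then be pressed against the hydrogens on C9 and C1 (these point outward, and an inward group faces the C3 end), and it expected that the ring would be forced to twist out of conjugation. The outward ring on the EZ-alkenes path should keep its conjugation with the forming double bond. The forecaster expected that the EZ-alkenes path would have the lower barrier.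

The setting, unless another is named: electronic energy, ωB97M-V/def2-TZVP//B3LYP-D3(BJ)/def2-SVP, the gas phase, with a barrier measured from the reactant at its lowest located minimum. As to the barriers, the blind forecast that the EZ-alkenes path would have the lower barrier does not hold: the barrier in electronic energy above the reactant at its lowest located minimum at ωB97M-V/def2-TZVP//B3LYP-D3(BJ)/def2-SVP in the gas phase on the ZZ-alkenes path, 37.8 kcal/mol, and that on the EZ-alkenes path, 36.9 kcal/mol, are about the same.

Where does H8 stand at each saddle point? Between its two carbons on the one path, H8-C3 at the ZZ-alkenes transition state, 1.44 Å, and H8-C8, 1.45 Å, are about the same. Turning to the EZ-alkenes path, H8-C3 at the EZ-alkenes transition state, 1.43 Å, and H8-C8, 1.42 Å, are about the same.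

What of the bond orders? The bond orders are of Wiberg's kind, in the IAO basis, at B3LYP-D3(BJ)/def2-SVP. H8-C8 and H8-C3 are about equally far along at the EZ-alkenes transition state. For the place of the saddle point along the path, the transition state is central in both paths. Set side by side, the two paths are about the same in the H8-C3 distance, the H8-C8 distance, the share of its change in bond order that H8-C3 has made and the share of its change in bond order that H8-C8 has made, all at the transition state.

Can the energies separate what the geometries leave together? The gap has to be looked at directly: the barrier in electronic energy above the reactant at its lowest located minimum at ωB97M-V/def2-TZVP//B3LYP-D3(BJ)/def2-SVP in the gas phase of the EZ-alkenes path and that of the ZZ-alkenes path lie 0.9 kcal/mol apart, which counts as about the same. Does that gap name a path? The EZ-alkenes path and the ZZ-alkenes path lie too close to name a winner.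

Does the comparison change with the method? The barrier in electronic energy above the reactant at its lowest located minimum at B3LYP-D3(BJ)/def2-SVP in the gas phase on the ZZ-alkenes path, 33.2 kcal/mol, and that on the EZ-alkenes path, 32.4 kcal/mol, are about the same.

And what of the two products? The reaction energy in electronic energy between the reactant and the product, each at its lowest located minimum at ωB97M-V/def2-TZVP//B3LYP-D3(BJ)/def2-SVP in the gas phase on the ZZ-alkenes path, -4.8 kcal/mol, and that on the EZ-alkenes path, -4.8 kcal/mol, are about the same.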